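A side chain on one side and a carbonyl group on the other flank the ring of the reactant in `C[C@@H](C=O)[c:1]1[n:8][s:3][c:6](=O)[o:2]1>>C[C@@H](C=O)[C:1]#[N+:8][S-:3].O=[C:6]=[O:2]`. The ring holds five atoms, in the sequence C1, N8, S3, C6, O2, with O2 bonded back to C1. C1 carries the side chain through a carbon-carbon bond; the carbon attached to it is a stereocentre bearing a methyl group, a hydrogen and a formyl group. C6 carries an unlabelled exocyclic oxygen as a carbonyl group, and its two ring neighbours are S3 and O2. Thus C1 and C6 are both bonded to the ring oxygen O2, and sulfur stands between N8 and C6.

The right-hand side holds two fragments. One is carbon dioxide, `O=[C:6]=[O:2]`, made of C6, O2 and the exocyclic oxygen. The other is the nitrile sulfide `C[C@H]([C:1]#[N+:8][S-:3])C=O`, an open chain in which C1 is joined to N8 by a triple bond and N8 to a terminal S3, with a formal positive charge on N8 and a formal negative charge on S3.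

Going through the two sides atom by atom fixes what must happen. C1-O2 breaks and S3-C6 breaks, so two bonds of the ring are lost and the ring opens into the two fragments. C6-O2 rises to a double bond, which gives C6 its two double bonds to oxygen. On the left C1 is bonded to N8 within the ring; on the right, C1-N8 is the triple bond of the chain. The nitrogen-sulfur bond stands on both sides, and every bond of the side chain stands unchanged, the stereocentre included. The calculation treats all this as one reaction step, with one saddle point between the ring and the two fragments. How high is that saddle point?

Energies are electronic, at B3LYP-D3(BJ)/def2-SVP; the barrier is counted from the minimum at the reactant end of the path; each number in a solvent rests on single points at the gas-phase geometries and is set against the gas phase; 0.5 kcal/mol or less counts as about the same. For this loss of carbon dioxide from the ring, the calculation gives a barrier of 33.4 kcal/mol in the gas phase. Acetonitrile lowers the barrier by 2.0 kcal/mol in the conductor-like model and lowers it by 2.7 kcal/mol in SMD. Toluene lowers the barrier by 1.0 kcal/mol in the conductor-like model and lowers it by 1.4 kcal/mol in SMD. In the conductor-like model the barrier comes out 1.0 kcal/mol lower in acetonitrile than in toluene. By charge is meant the IAO charge. The labelled atoms are the ring atoms C1, N8, S3, C6 and O2 as drawn: at them C1-O2 and S3-C6 break, C6-O2 rises to a double bond and C1-N8 rises to the triple bond of the chain. Signs aside, the labelled atoms bear 0.21 e less charge at the transition state than at the reactant end of the path. Of every 100 steps computed alike whose labelled atoms bear over 0.10 e less charge, signs aside, at the transition state, acetonitrile in the conductor-like model lowers the barrier in 31, leaves it about the same in 36 and raises it in 33: this step is one of the 31 with the lower barrier; in SMD acetonitrile lowers this step's barrier.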